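`[H]/[N:8]=[CH:1]/C.C[C:6](C)=[CH:9]O`

Groups on the reacting atoms, read straight off the drawing: C1 carries a methyl group and one hydrogen, N8 carries one hydrogen, C6 carries two methyl groups, and C9 carries a hydroxyl group and one hydrogen. The step as drawn is `[H]/[N:8]=[CH:1]/C.C[C:6](C)=[CH:9]O>>C[C:6]1(C)[CH:9](O)[NH:8][CH:1]1C`. In this step, as in every member of its class, a carbon-carbon bond forms, a carbon-nitrogen bond forms, a carbon-carbon double bond becomes a single bond and a carbon-nitrogen double bond becomes a single bond; the members are steps that start from two molecules, all from a public data set and recomputed here. The class takes in which changing bonds share an atom and leaves out all else in a structure; in size the members go up to 10 non-hydrogen atoms.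

The molecule on the left is the imine of acetaldehyde, and its one double bond joins C1 and N8. Its partner is an enol, with a double bond between C6 and C9 and the hydroxyl oxygen directly on C9. Neither molecule has a ring, and neither carries a formal charge. Two new bonds join the pair: C6-C1 forms between the enol carbon with the two methyl groups and the imine carbon, and C9-N8 forms between the enol carbon with the hydroxyl group and the imine nitrogen. C6-C9 drops to a single bond, and C1-N8 drops to a single bond. What is new in the product is a saturated ring of four atoms, an azetidine. C6 is now bonded to four carbons, C9 bears both the hydroxyl oxygen and the ring nitrogen, and N8 has two carbon neighbours.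

Both barriers are electronic energies in the gas phase, counted from the separated molecules, on geometries from B3LYP-D3(BJ)/def2-SVP. The barrier of this step: 68.8 kcal/mol at B3LYP/def2-SVP; 61.4 kcal/mol at B3LYP-D3(BJ)/def2-SVP; the move, -7.4 kcal/mol. Its class, 85 steps computed alike, has a median of -7.2 kcal/mol for that change, with eight of ten from -8.4 kcal/mol to -5.9 kcal/mol: this step lies inside that span. For a next step of this class computed alike, add the class's median to its barrier at B3LYP/def2-SVP and allow 1.3 kcal/mol either way for the barrier at B3LYP-D3(BJ)/def2-SVP: in the class itself that held for eight of ten or more of the steps. If nothing is added, this step's barrier at B3LYP/def2-SVP is 7.4 kcal/mol off the one at B3LYP-D3(BJ)/def2-SVP; with the median added the sum reads 61.6 kcal/mol and misses by 0.2 kcal/mol: within the allowance. The 85 steps counted include this step.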